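`C[C:2](CF)=[O+:8][BH3-:4]`

As drawn, the carbonyl carbon C2 carries a methyl group and a fluoromethyl group, and its oxygen O8 carries the boron B4, which holds three hydrogens, H4 among them: `C[C:2](CF)=[O+:8][BH3-:4]>>C[C@H:2](CF)[O:8][BH2:4]`. As drawn, from left to right, this step is a hydride shift from boron to carbon in the Lewis adduct of a borane and a carbonyl compound. The left side is a single molecule, a ketone whose carbonyl oxygen is bound to a borane unit; in this drawing O8 bears a formal positive charge and B4 a formal negative charge. The right side is also a single molecule, an alkoxyborane, and it is drawn with no formal charges. H4-C2 is the new bond on the product side, and B4-H4 is the bond that is gone. C2-O8 drops to a single bond in the drawing. Boron carries two hydrogens on the product side. C2 is trigonal in the drawing of the adduct; in the product it is a stereocentre with four different substituents, and the drawing specifies one of its two mirror-image forms.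

A reaction energy here is the product side's energy less the reactant side's, taken between the reactant and the product, each at its lowest located minimum; a single level serves throughout, B3LYP-D3(BJ)/def2-SVP in the gas phase, for geometries and harmonic frequencies too; in this class one molecule becomes another. In electronic energy the reaction energy is -34.9 kcal/mol, with zero-point energy -31.9 kcal/mol: this step's correction comes to +3.0 kcal/mol. Every vibration keeps some energy even at absolute zero, its zero-point energy; the number of molecules stays the same, so no free motion is traded for vibration: the correction comes from vibrations that have grown stiffer or softer. Whatever the class, over 14,077 computed steps in which one molecule becomes another, the largest with 26 non-hydrogen atoms, the middle one of the corrections is 0.0 kcal/mol; four in five stay between -0.9 kcal/mol and +1.8 kcal/mol; for any such step of a class not counted here the electronic reaction energy stands as the estimate; margin 1.8 kcal/mol. For the 253 steps counted in this class alone the correction has a median of +2.6 kcal/mol and spans +2.1 kcal/mol to +2.8 kcal/mol in four cases of five; this step lies over that range. With the class known, add 2.6 kcal/mol to a further step's electronic reaction energy to get the one with zero-point energy, with a margin of 0.5 kcal/mol, as far as that range reaches from the median; the margins told here describe the correction's spread, not the reaction energy's accuracy. Here the rule by the count of molecules leaves -34.9 kcal/mol as it stands, and the calculation gives -31.9 kcal/mol: a gap of 3.0 kcal/mol, outside that rule's margin of 1.8 kcal/mol. With the class's median instead, -34.9 kcal/mol plus 2.6 kcal/mol makes -32.3 kcal/mol, 0.4 kcal/mol away from the computed -31.9 kcal/mol, inside the class's margin of 0.5 kcal/mol; on this step the class's rule is the closer of the two; a step beyond the end of the class's range that lies nearer the median can still lie inside the class's margin, which is that range's longer side.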